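Notes to self on this step, drawn as `N(c1ccc(OC)cc1N)c1c2[n:6]cccc2sc1C(=O)OC.[Br:7][CH2:8]C=C>>N(c1c(N)cc(cc1)OC)c1c(C(=O)OC)sc2c1[n+:6](ccc2)[CH2:8]C=C.[Br-:7]`.

Groups around the reacting atoms come first. The substrate is a six-membered nitrogen ring fused to a five-membered sulfur ring. N6 has a ring-fusion carbon on one side and an unsubstituted ring carbon on the other. The carbon next to that fusion carbon carries the arylamino group, and the aryl ring holds a methoxy group and, on the carbon beside the link, a primary amino group. The ester group sits on the ring carbon next to sulfur. In the allyl bromide, C8 carries Br7 and is joined to the vinyl group. N6-C8 forms and C8-Br7 breaks. In the product N6 bears the allyl group and a positive formal charge, with bromide as the anion.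

The step is a displacement of halide from an alkyl halide by the ring nitrogen of a pyridine-type heteroarene.

The forecaster expected a late and strongly polarized transition state, since two neutral molecules would become an ion pair. It reasoned that C8-Br7 should be well stretched and that N6-C8 should be clearly formed but short of a finished bond. The forecaster judged that the allyl group and the bromide leaving group should lower the barrier. It reasoned that the diarylamino nitrogen would make N6 more nucleophilic through the fused ring, with the ester group taking some of this back. It expected some hindrance at N6 from the arylamino group, and it expected an entropy cost for bringing two molecules together.

A note on terms: the charges and the Wiberg bond orders are from GFN2-xTB.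

For the bond that breaks, the allyl bromide has a C8-Br7 length of 1.97 Å at the path's reactant end. On the two reacting bonds, the calculation has lengths of 1.95 Å for N6-C8 and 2.66 Å for C8-Br7 in the transition state, along with N6-C8-Br7 at 170° at the saddle.

The blind forecast of 2.05 Å for N6-C8 at the saddle is 0.10 Å longer than the calculated value.

The guess of 2.48 Å for C8-Br7 is 0.18 Å shorter than the calculated value.

The computed bond orders put N6-C8 with a bond order of 0.40 beside C8-Br7 with a bond order of 0.39. The new bond appears in the product as N6-C8 at 1.49 Å at the end of the path.

Which partner gives electrons? The substrate has given up charge at the transition state, and the allyl bromide has taken up charge at the transition state.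

How high is the step? Here barriers count from the isolated molecules, as gas-phase free energy (low modes treated after Grimme, 1 atm and 298 K), except where stated.

OrbMol v2 (a neural network potential) produced energies and coordinates.

The step comes out with a 38.0 kcal/mol barrier. A single initial conformer underlies the barrier.

The blind forecast of 29.0 kcal/mol for the barrier lies 9.0 kcal/mol under the calculated value. The potential was built to copy ωB97M-V in def2-TZVPD.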